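Start with the groups at the reacting atoms in `O=[C:7]=[CH:5]Cl.FC(F)C[CH:9]=[O:1]>>O=[C:7]1[C@@H:5](Cl)[C@H:9](CC(F)F)[O:1]1`: a chlorine and a hydrogen on C5, a terminal oxygen on C7, and a hydrogen and a fluorinated chain on C9.

The step drawn here, read from left to right, is a [2+2] cycloaddition of a ketene with a carbonyl compound to a beta-lactone.

Now each molecule on its own. The left partner, `O=[C:7]=[CH:5]Cl`, is the ketene. Its oxygen is double-bonded to C7, and C7 is double-bonded to C5, so C7 has two double bonds and carries neither hydrogen nor any other substituent. C5 is the chlorine-bearing end of that carbon-carbon double bond, and the chlorine stands directly on a reacting atom.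

The right partner, `FC(F)C[CH:9]=[O:1]`, is an aldehyde. C9 is double-bonded to O1 and holds one hydrogen. Its chain runs from C9 through a methylene carbon to a terminal carbon with two fluorines and one hydrogen. That methylene carbon separates the fluorine-bearing carbon from C9, so neither fluorine sits on a reacting atom.

Two bonds form. C5-C9 joins the chlorine-bearing carbon of the ketene to the aldehyde carbon, and C7-O1 joins the central ketene carbon to the aldehyde oxygen. C5-C7 drops to a single bond, and C9-O1 drops to a single bond. The oxygen on C7 stays double-bonded to C7 throughout.

New in `O=[C:7]1[C@@H:5](Cl)[C@H:9](CC(F)F)[O:1]1` is the four-membered ring of C5, C7, O1 and C9. C7 is now an ester carbonyl carbon, and C5 and C9 are stereocentres, each drawn with a defined configuration.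

The geometries come from B3LYP-D3(BJ)/def2-SVP; the barriers, electronic energies in the gas phase, count from the separated molecules.

The barrier of this step: 16.1 kcal/mol at B3LYP/def2-SVP; 11.3 kcal/mol at B3LYP-D3(BJ)/def2-SVP; the move, -4.8 kcal/mol.

Of its class 357 steps are computed alike: for them that move has a median of -5.8 kcal/mol, and eight of ten lie between -7.6 kcal/mol and -4.4 kcal/mol: this step lies inside that span.

What to allow for on a next step of this class computed alike: 1.8 kcal/mol around the barrier at B3LYP/def2-SVP with the class's median added, as in eight of ten or more of these steps.

For this step the sum is 10.3 kcal/mol and the barrier at B3LYP-D3(BJ)/def2-SVP 11.3 kcal/mol: 1.0 kcal/mol apart, within the allowance.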